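`CO/[CH:5]=[CH:4]/[O:2][CH2:9]/[CH:1]=[CH:7]\C`

Notes to self on this one. A methoxy group sits on C5, the outer end of the vinyl part, and C4, its inner end, carries the ether oxygen O2; on the allyl side a methyl group sits on C7, and the methylene C9 holds O2. The step as drawn: `CO/[CH:5]=[CH:4]/[O:2][CH2:9]/[CH:1]=[CH:7]\C>>CO[C@H:5]([C@H:7](C)[CH:1]=[CH2:9])[CH:4]=[O:2]`. The step drawn here, read from left to right, is a Claisen-type [3,3]-sigmatropic rearrangement of an allyl vinyl or allyl aryl ether, sulfide or amine.

The reactant is one open-chain molecule: an ether whose oxygen O2 links two unsaturated arms. One arm is C4 and C5, joined by a double bond, with one hydrogen on each carbon; as drawn, O2 and the methoxy oxygen stand trans across that double bond. The other arm runs from C9 to C1, then by a double bond to C7; as drawn, C9 and the methyl group stand cis across that double bond. The six reacting atoms run C5, C4, O2, C9, C1, C7 along one chain, with C5 and C7 as its ends. C5-C7 forms, a new carbon-carbon bond between the carbon with the methoxy group and the carbon with the methyl group. O2-C9 breaks. C4-O2 rises to a double bond and C5-C4 drops to a single bond. On the other arm, C9-C1 rises to a double bond and C1-C7 drops to a single bond. At the saddle point these six atoms form a ring, a chair.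

The product is an isomer of the reactant, again an open chain. New in it are an aldehyde group, with C4 as its carbon and O2 as its oxygen, and a terminal vinyl group, with C9 as its methylene end. C5 now bears the methoxy group and the aldehyde group, C7 the methyl group and the vinyl group, and both are stereocentres as drawn.

Geometries from B3LYP-D3(BJ)/def2-SVP; on them electronic energies in the gas phase, barriers from the reactant at its lowest located minimum. -1.0 kcal/mol: by so much this step's barrier moves from B3LYP-D3(BJ)/def2-SVP, 22.4 kcal/mol, to B3LYP-D3(BJ)/def2-TZVP, 21.4 kcal/mol. Of its class 2,091 steps are computed alike: for them that move has a median of -1.3 kcal/mol, and eight of ten lie between -2.2 kcal/mol and -0.1 kcal/mol: this step lies inside that span. A next step of this class computed alike: its barrier at B3LYP-D3(BJ)/def2-SVP plus the class's median, give or take 1.2 kcal/mol, is what to expect at B3LYP-D3(BJ)/def2-TZVP: it held in eight of ten or more of these steps. This step's own sum, 21.1 kcal/mol, misses its barrier at B3LYP-D3(BJ)/def2-TZVP by 0.3 kcal/mol: within the allowance.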